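Two bonds have to be made in `O=[C:2]=[C:7](F)F.FC(F)(F)C[C:6]#[CH:4]>>O=[C:2]1[C:7](F)(F)[CH:4]=[C:6]1CC(F)(F)F`: C7-C4 and C2-C6. No bond breaks outright. C7-C2 drops to a single bond, and C6-C4 goes from a triple to a double bond. C7 carries the two fluorines, C2 the oxygen, C4 the hydrogen, and C6 the methylene group bearing the trifluoromethyl group. C7 joins C4 and C2 joins C6, so C2, C7, C4 and C6 close a ring. The product `O=C1C(CC(F)(F)F)=CC1(F)F` holds a four-membered ring with the carbonyl group on it. As drawn, from left to right, this step is a [2+2] cycloaddition of a ketene with an alkyne to a cyclobutenone.

How high is the barrier of this step? What number stands for it when the kind of energy changes, when the level of theory changes on the same geometries, and when a continuum of solvent surrounds the structures? In this text, unless the sentence names something else, read every energy as electronic energy at ωB97M-V/def2-TZVP on geometries from B3LYP-D3(BJ)/def2-SVP in the gas phase and every barrier as measured from the complex of the two partners. On that footing the step has a 12.7 kcal/mol barrier above the complex of the two partners, in electronic energy at ωB97M-V/def2-TZVP//B3LYP-D3(BJ)/def2-SVP in the gas phase.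

Vibrations enter next. The calculation then arrives at a 12.5 kcal/mol barrier above the complex of the two partners, in electronic energy with zero-point energy at ωB97M-V/def2-TZVP//B3LYP-D3(BJ)/def2-SVP in the gas phase. Enthalpy is the following kind of energy, with an 11.5 kcal/mol barrier above the complex of the two partners, in enthalpy at ωB97M-V/def2-TZVP//B3LYP-D3(BJ)/def2-SVP in the gas phase. Free energy comes after it, and the saddle point now stands at a 16.3 kcal/mol barrier above the complex of the two partners, in free energy (harmonic, 1 atm) at ωB97M-V/def2-TZVP//B3LYP-D3(BJ)/def2-SVP in the gas phase. What does the treatment of the low modes do to this number? The answer is a 14.6 kcal/mol barrier above the complex of the two partners, in free energy (low modes after Grimme, 1 atm) at ωB97M-V/def2-TZVP//B3LYP-D3(BJ)/def2-SVP in the gas phase. The standard state remains: it fixes the reference concentration or pressure at which each dissolved species is counted in a free energy. With the molar standard state, the treatment of the low modes yields a 14.6 kcal/mol barrier above the complex of the two partners, in free energy (low modes after Grimme, 1 M) at ωB97M-V/def2-TZVP//B3LYP-D3(BJ)/def2-SVP in the gas phase.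

What happens when the structures stay and the method changes? Keeping the structures of the saddle point and of the minima on both sides as B3LYP-D3(BJ)/def2-SVP gave them, the barrier in electronic energy above the complex of the two partners in the gas phase is 10.0 kcal/mol at B3LYP-D3(BJ)/def2-SVP, 10.2 kcal/mol at B3LYP/6-31G(d), 10.9 kcal/mol at M06-2X/6-31G(d), 12.6 kcal/mol at ωB97X-D/6-311+G(d,p) and 12.7 kcal/mol at ωB97M-V/def2-TZVP. Within this series, from B3LYP-D3(BJ)/def2-SVP to ωB97X-D/6-311+G(d,p)//B3LYP-D3(BJ)/def2-SVP the barrier, counted from the complex of the two partners, rises by 2.6 kcal/mol; both barriers are in electronic energy in the gas phase.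

Two solvents and two continuum models remain. Going from the gas phase to a conductor-like polarizable continuum model of toluene at B3LYP-D3(BJ)/def2-SVP, in electronic energy, lowers the barrier, counted from the complex of the two partners, by 1.4 kcal/mol, and going from the gas phase to the SMD (solvation model based on density) continuum model of toluene at B3LYP-D3(BJ)/def2-SVP, in electronic energy, lowers the barrier, counted from the complex of the two partners, by 1.9 kcal/mol. Going from the gas phase to a conductor-like polarizable continuum model of acetonitrile at B3LYP-D3(BJ)/def2-SVP, in electronic energy, lowers the barrier, counted from the complex of the two partners, by 2.6 kcal/mol, and going from the gas phase to the SMD (solvation model based on density) continuum model of acetonitrile at B3LYP-D3(BJ)/def2-SVP, in electronic energy, lowers the barrier, counted from the complex of the two partners, by 3.2 kcal/mol.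

Where does the step lead? The step ends with a -70.3 kcal/mol reaction energy between the minima at the two ends of the path, in electronic energy at ωB97M-V/def2-TZVP//B3LYP-D3(BJ)/def2-SVP in the gas phase.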